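`CC(C)(C)[C@:1]1(C)[CH:8]=[CH:9][O:4]1`

The bonds to be made and broken all lie among the labelled atoms C1, C8, C9 and O4: `CC(C)(C)[C@:1]1(C)[CH:8]=[CH:9][O:4]1>>CC(C)(C)/[C:1](C)=[CH:8]/[CH:9]=[O:4]`. As drawn, from left to right, this step is a four-electron ring opening of a 2H-oxete. The reactant, `CC(C)(C)[C@:1]1(C)[CH:8]=[CH:9][O:4]1`, is a four-membered ring of three carbons and one oxygen, running C1, C8, C9, O4 and back to C1. O4 is joined to C1 on one side and to C9 on the other. C8 and C9 share the double bond of the ring, and each of them carries one hydrogen. C1 is the saturated carbon of the ring. It bears a methyl group and a tert-butyl group, and with C8 and O4 these give it four different neighbours, so C1 is a stereocentre, drawn in one configuration. Every atom is formally neutral, on both sides of the arrow.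

The one bond that breaks is O4-C1, and with it the ring is gone. The other three changes fall on bonds already present in the ring. C9-C8 drops to a single bond. C8-C1 rises to a double bond. O4-C9 rises to a double bond. No bond to the methyl group, the tert-butyl group or a hydrogen changes, and no atom enters or leaves, so one molecule gives one isomer.

The product, `C/[C:1](=[CH:8]\[CH:9]=[O:4])C(C)(C)C`, is an open-chain aldehyde. O4 is now the carbonyl oxygen on C9, and the new carbon-carbon double bond joins C8 to C1, which has no stereocentre left. As drawn, the methyl group on C1 stands on the same side of that double bond as C9, and the tert-butyl group on the opposite side.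

Counted from the reactant at its lowest located minimum; in this class one molecule passes through the saddle point; all at B3LYP-D3(BJ)/def2-SVP in the gas phase, the geometries and harmonic frequencies too. Zero-point energy is what a molecule's vibrations keep at absolute zero; a barrier takes in its change from starting point to saddle point. 23.9 kcal/mol in electronic energy, 22.4 kcal/mol with zero-point energy: a correction of -1.5 kcal/mol. Over 212 counted reactions of the class: a median of -1.8 kcal/mol, -2.0 kcal/mol to -1.3 kcal/mol for four in five. What to try on a further reaction of the class: take off 1.8 kcal/mol, allow a margin of 0.5 kcal/mol; at least four cases in five stayed inside that. For this reaction the median correction gives 22.1 kcal/mol, the computed barrier 22.4 kcal/mol: a gap of 0.3 kcal/mol, inside the margin.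

How often such an estimate holds was counted on some computed cases of the class; for further cases it may hold less often.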